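`CO[B:9](OC)[C@@H:3]1[CH:4]=[CH:7][CH:5]=[C:2]1F`

Let us start at the board with the ring, which has five carbon atoms. On C3 sits the boryl group, boron B9 with its two methoxy groups, and C3 also carries one hydrogen. One neighbour of C3 is C2, which carries the fluorine and a double bond to C5. The other neighbour of C3 is C4, doubly bonded to C7.

We write the step out: `CO[B:9](OC)[C@@H:3]1[CH:4]=[CH:7][CH:5]=[C:2]1F>>CO[B:9](OC)[C@:2]1(F)[CH:3]=[CH:4][CH:7]=[CH:5]1`

As drawn, from left to right, this step is a [1,5]-sigmatropic shift of a boryl group around a cyclopentadiene ring.

As drawn, B9-C3 breaks and B9-C2 forms, which takes the boron onto the carbon bearing the fluorine. In the ring, C3-C4 rises to a double bond, C5-C7 rises to a double bond, C2-C5 drops to a single bond and C4-C7 drops to a single bond.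

How high is the saddle point between these two structures? And when we say "the barrier", which number do we mean? Does it move when we change the kind of energy, or the level of theory?

We need a convention to begin: unless something else is named, an energy here is an electronic energy at ωB97M-V/def2-TZVP on geometries from B3LYP-D3(BJ)/def2-SVP in the gas phase, and a barrier is counted from the reactant at its lowest located minimum. For this step, the calculation finds a 22.4 kcal/mol barrier in electronic energy above the reactant at its lowest located minimum at ωB97M-V/def2-TZVP//B3LYP-D3(BJ)/def2-SVP in the gas phase.

Now we walk through the kinds of energy, starting from that bare electronic energy. With zero-point energy, we have a 21.5 kcal/mol barrier in electronic energy with zero-point energy above the reactant at its lowest located minimum at ωB97M-V/def2-TZVP//B3LYP-D3(BJ)/def2-SVP in the gas phase. Passing to enthalpy, we reach a 21.1 kcal/mol barrier in enthalpy above the reactant at its lowest located minimum at ωB97M-V/def2-TZVP//B3LYP-D3(BJ)/def2-SVP in the gas phase. Free energy comes next, and there the step shows a 23.4 kcal/mol barrier in free energy (harmonic, 1 atm) above the reactant at its lowest located minimum at ωB97M-V/def2-TZVP//B3LYP-D3(BJ)/def2-SVP in the gas phase.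

The treatment of low modes after Grimme places each vibration's entropy between that of a harmonic oscillator and that of a free rotor, closer to the rotor the softer the vibration is, while zero-point energy and enthalpy stay harmonic. That treatment gives a 22.5 kcal/mol barrier in free energy (low modes after Grimme, 1 atm) above the reactant at its lowest located minimum at ωB97M-V/def2-TZVP//B3LYP-D3(BJ)/def2-SVP in the gas phase.

Now we change the standard state. The harmonic treatment then gives a 23.4 kcal/mol barrier in free energy (harmonic, 1 M) above the reactant at its lowest located minimum at ωB97M-V/def2-TZVP//B3LYP-D3(BJ)/def2-SVP in the gas phase. The treatment after Grimme gives a 22.5 kcal/mol barrier in free energy (low modes after Grimme, 1 M) above the reactant at its lowest located minimum at ωB97M-V/def2-TZVP//B3LYP-D3(BJ)/def2-SVP in the gas phase.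

Next we keep the geometries and change the level. On the geometries optimised at B3LYP-D3(BJ)/def2-SVP, the saddle point's and those of the minima on both sides, the barrier in electronic energy above the reactant at its lowest located minimum in the gas phase comes to 21.7 kcal/mol at B3LYP-D3(BJ)/def2-SVP, 22.6 kcal/mol at B3LYP/6-31G(d), 20.2 kcal/mol at M06-2X/6-31G(d), 20.3 kcal/mol at PBE0-D3(BJ)/def2-TZVP and 22.4 kcal/mol at ωB97M-V/def2-TZVP.

We can also set each level against the level of the geometries. In that comparison, going from B3LYP-D3(BJ)/def2-SVP to B3LYP/6-31G(d)//B3LYP-D3(BJ)/def2-SVP, in electronic energy in the gas phase, moves the barrier, counted from the reactant at its lowest located minimum, by 0.9 kcal/mol, which counts as about the same. For the second level, going from B3LYP-D3(BJ)/def2-SVP to M06-2X/6-31G(d)//B3LYP-D3(BJ)/def2-SVP, in electronic energy in the gas phase, lowers the barrier, counted from the reactant at its lowest located minimum, by 1.5 kcal/mol. For the third, going from B3LYP-D3(BJ)/def2-SVP to PBE0-D3(BJ)/def2-TZVP//B3LYP-D3(BJ)/def2-SVP, in electronic energy in the gas phase, lowers the barrier, counted from the reactant at its lowest located minimum, by 1.4 kcal/mol.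

The step ends with an 11.4 kcal/mol reaction energy in electronic energy between the minima at the two ends of the path at B3LYP-D3(BJ)/def2-SVP in the gas phase. It also shows a 10.4 kcal/mol reaction energy in electronic energy between the minima at the two ends of the path at ωB97M-V/def2-TZVP//B3LYP-D3(BJ)/def2-SVP in the gas phase.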